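Step as drawn: `[CH2:9]=[N+:3]=[N-:7].C[C:5](C)=[N:1]C(F)(F)F>>C[C:5]1(C)[CH2:9][N:3]=[N:7][N:1]1C(F)(F)F`. Substituents first: C5 carries two methyl groups, its neighbour N1 carries a trifluoromethyl group, and C9 carries two hydrogens. As drawn, from left to right, this step is a 1,3-dipolar cycloaddition of a diazo compound to an imine.

On the left, the diazo compound is diazomethane, a chain of three atoms, C9, N3 and N7, with a formal positive charge on N3 and a formal negative charge on N7. Its partner is the imine of acetone with the trifluoromethyl group on nitrogen, C5 and N1 being the two atoms of the imine double bond. On the right stands one neutral molecule with no formal charges: a five-membered ring running C5, C9, N3, N7, N1, two carbons and then three nitrogens in a row, with its one double bond between N3 and N7.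

Two bonds form: C9-C5 and N7-N1. C9-N3 drops to a single bond, and C5-N1 drops to a single bond. No pair of bonded atoms comes apart. C9 is now a methylene unit in the ring, and N1 has three neighbours: C5, N7 and the carbon of the trifluoromethyl group.

Electronic energies in the gas phase are used throughout; one set of geometries, optimised at B3LYP-D3(BJ)/def2-SVP, serves both levels; reaction energies are differences between the separate, relaxed molecules of the two sides. From B3LYP-D3(BJ)/def2-SVP to ωB97M-V/def2-TZVP this step's reaction energy goes from -21.5 kcal/mol to -23.3 kcal/mol: a shift of -1.8 kcal/mol. In this class, with 68 steps counted, the shift has its median at -2.1 kcal/mol; -3.3 kcal/mol to -1.1 kcal/mol holds eight of ten; this step, one of those counted, lies inside that span. With a further step of this class in hand, the reaction energy at ωB97M-V/def2-TZVP is estimated as the one at B3LYP-D3(BJ)/def2-SVP less 2.1 kcal/mol; the margin is 1.2 kcal/mol (how far the span above reaches from its median); it is the shift's spread that the margin measures: how near either level comes to the true value is another matter. For this step the rule yields -21.5 kcal/mol less 2.1 kcal/mol, that is -23.6 kcal/mol; the value computed at ωB97M-V/def2-TZVP is -23.3 kcal/mol, 0.3 kcal/mol away, inside the margin.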